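In the ylide `C/[N+:4]([CH2-:9])=[CH:3]\C#N` the central nitrogen N4 bears a methyl group and lies between two carbon ends. C3 carries a cyano group and one hydrogen, and C9 is a bare methylene end that is drawn with the negative charge. In the alkene `NC(=O)[CH:8]=[CH2:7]` the primary amide group sits on C8, and C7 is the unsubstituted methylene end. The step joins the two molecules through two new bonds: C3-C8 forms and C9-C7 forms. The product `C[N:4]1[CH2:9][CH2:7][C@@H:8](C(N)=O)[C@@H:3]1C#N` is a saturated five-membered ring with one nitrogen, in which the cyano group and the amide group stand on neighbouring carbons. The saddle point has the exo shape, with the amide in its s-cis arrangement.

From the structures alone the forecaster reasoned that such an ylide is a reactive partner for an alkene bearing an amide, so the climb should be short. It thought that the cyano group spreads the negative charge and would dampen the reactivity somewhat. The forecaster judged that neither the exo shape nor the s-cis arrangement should cost much. For the energy of the whole step the forecaster argued that two pi bonds become two sigma bonds and that the ylide is rich in energy, so a strong release was expected. It reasoned that the cyano group's hold on the ylide would take something away from that release.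

One convention comes ahead of the energies: barriers are counted from the separated molecules; unless something else is named they are given in electronic energy, in the gas phase, at ωB97M-V/def2-TZVP//B3LYP-D3(BJ)/def2-SVP. For this saddle point the calculation finds a barrier in electronic energy above the separated molecules at ωB97M-V/def2-TZVP//B3LYP-D3(BJ)/def2-SVP in the gas phase that comes to -5.7 kcal/mol. As to the height of the climb, the blind forecast of 8.0 kcal/mol for the barrier in electronic energy above the separated molecules at ωB97M-V/def2-TZVP//B3LYP-D3(BJ)/def2-SVP in the gas phase lies 13.7 kcal/mol over the calculated value. The step as a whole has a reaction energy in electronic energy between the separate, relaxed molecules of the two sides at ωB97M-V/def2-TZVP//B3LYP-D3(BJ)/def2-SVP in the gas phase that comes to -66.3 kcal/mol. The blind forecast of -42.0 kcal/mol for the reaction energy in electronic energy between the separate, relaxed molecules of the two sides at ωB97M-V/def2-TZVP//B3LYP-D3(BJ)/def2-SVP in the gas phase lies 24.3 kcal/mol over the calculated value.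

The same saddle point can be quoted in other kinds of energy. With the vibrations included, going from electronic energy to electronic energy with zero-point energy at B3LYP-D3(BJ)/def2-SVP in the gas phase raises the barrier, counted from the separated molecules, by 1.9 kcal/mol. With the thermal terms included, going from electronic energy to enthalpy at B3LYP-D3(BJ)/def2-SVP in the gas phase raises the barrier, counted from the separated molecules, by 1.2 kcal/mol. The free energy of activation is the difference in free energy between the saddle point and the chosen starting point, with thermal and entropic terms counted at a stated temperature and standard state. In that kind the computed result is a barrier in free energy (low modes after Grimme, 1 atm) above the separated molecules at ωB97M-V/def2-TZVP//B3LYP-D3(BJ)/def2-SVP in the gas phase that comes to 9.4 kcal/mol. Changing the standard state leaves a barrier in free energy (low modes after Grimme, 1 M) above the separated molecules at ωB97M-V/def2-TZVP//B3LYP-D3(BJ)/def2-SVP in the gas phase that comes to 7.6 kcal/mol.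

What remains to be chosen is the starting point of the count. For the same saddle point the optimised structures yield a barrier in electronic energy above the complex of the two partners at ωB97M-V/def2-TZVP//B3LYP-D3(BJ)/def2-SVP in the gas phase that comes to 3.4 kcal/mol.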